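`N[CH:5]=[O:2].C=[CH:8][NH:7]O`

Question: which bonds have to be made and broken at N7, C5, O2 and C8 in the step `N[CH:5]=[O:2].C=[CH:8][NH:7]O>>C=[CH:8][O:2][C@@H:5](N)[NH:7]O`, and how far is its barrier corrected? The steps classed with this one are steps that start from two molecules, taken from a public data set and computed anew; they share one pattern of bonds with it: a carbon-nitrogen bond forms, a carbon-oxygen bond forms, a carbon-nitrogen bond breaks and a carbon-oxygen double bond becomes a single bond. For the class it counts which bonds change and which of them share an atom, nothing else in the molecules; no member has more than 10 non-hydrogen atoms. Here the carbon-nitrogen bond that forms is N7-C5, the carbon-oxygen bond that forms is C8-O2, the carbon-nitrogen bond that breaks is N7-C8, and the carbon-oxygen double bond that drops to a single bond is C5-O2. One molecule, `N[CH:5]=[O:2]`, is formamide: C5 carries one hydrogen and an amino group besides its double bond to O2. The other, `C=[CH:8][NH:7]O`, is a hydroxylamine with a vinyl group on nitrogen: N7 carries one hydrogen and a hydroxyl group besides its bond to C8, and C8 carries one hydrogen and a double bond to a methylene end. At the saddle point the reacting atoms form a ring of four atoms, in the order N7, C5, O2, C8. New in the product `C=[CH:8][O:2][C@@H:5](N)[NH:7]O` are the N7-C5 and C8-O2 bonds: C5 bears O2, N7, the amino group and one hydrogen and is a stereocentre, O2 links C5 to C8, N7 bears C5, a hydroxyl group and one hydrogen, and C8 bears O2, one hydrogen and the double bond to the methylene end. The two barriers told here count from the separated molecules; in this class two molecules meet at the saddle point; all at B3LYP-D3(BJ)/def2-SVP, geometries and harmonic frequencies too, as ideal gases at 298.15 K and 1 atm each. To reach a free energy of activation the electronic barrier is corrected for zero-point energy, for thermal enthalpy and, through minus the temperature times its change, for entropy. In free energy the barrier of this step reads 68.2 kcal/mol, in electronic energy 53.7 kcal/mol: they differ by the correction, +14.5 kcal/mol. By itself the entropy term is +14.3 kcal/mol: two molecules that moved freely are one unit at the saddle point, and that motion is now vibration. 120 steps counted for the class: a median correction of +14.0 kcal/mol, four in five between +11.8 kcal/mol and +15.4 kcal/mol; this step's correction lies inside that range. The rule to carry over: electronic barrier plus 14.0 kcal/mol gives the barrier in free energy, within 2.2 kcal/mol for at least four in five counted steps. Here: 67.7 kcal/mol by the sum, 68.2 kcal/mol by the calculation: 0.5 kcal/mol apart, inside the margin.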